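`COC(=O)c1ccc(-[c:7]2[n:4][s:8][c:6](=O)[o:3]2)cc1>>COC(=O)c1ccc([C:7]#[N+:4][S-:8])cc1.O=[C:6]=[O:3]`

`O=[c:6]1[o:3][c:7](-c2ccccc2Cl)[n:4][s:8]1>>O=[C:6]=[O:3].Clc1ccccc1[C:7]#[N+:4][S-:8]`

The pair shown is made of two reactions of a single class: each time, from left to right as drawn, a loss of carbon dioxide from a 1,3,4-oxathiazol-2-one to a nitrile sulfide.

The same five-membered ring stands on the left-hand side of both reactions: C7 is bonded to N4, N4 to S8, S8 to C6, C6 to O3 and O3 back to C7, and C6 also carries a carbonyl oxygen. On the right-hand side of both stand two separate molecules: carbon dioxide, made of C6, O3 and that carbonyl oxygen, and a nitrile sulfide, an open chain of C7, N4 and S8. Two ring bonds are gone on that side, C7-O3 and S8-C6. C7-N4 is drawn there as a triple bond, and C6-O3 as a double bond. N4 bears a formal positive charge on the right-hand side and S8 a formal negative one. The one group that changes is the group on C7, and on both sides of the arrow it sits directly on this atom, whose bonds change. In the 4-(methoxycarbonyl)phenyl member it is a benzene ring joined to C7, with the ester group on the ring carbon opposite that joint. In the 2-chlorophenyl member it is a benzene ring joined to C7, with the chlorine on the ring carbon next to that joint.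

A difference of 1.0 kcal/mol or less is too close to call; above that, the lower reaction energy is the more negative or less positive one; one definition serves both members: right-hand side less left-hand side, taken between the separate, relaxed molecules of the two sides; only the level changes; the reaction energies stay electronic and in the gas phase; at neither level is a structure relaxed again: reactants and products stand as optimised at B3LYP-D3(BJ)/def2-SVP.

Taken at B3LYP-D3(BJ)/def2-SVP, the reaction energy is 14.3 kcal/mol in the 4-(methoxycarbonyl)phenyl member's case and 10.4 kcal/mol in the 2-chlorophenyl member's; the two differ by 3.9 kcal/mol, with the 2-chlorophenyl member the lower.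

For the reaction energy at B3LYP-D3(BJ)/def2-TZVP the calculation returns 11.4 kcal/mol for the 4-(methoxycarbonyl)phenyl member and 7.4 kcal/mol for the 2-chlorophenyl member, so that the 2-chlorophenyl member lies 4.0 kcal/mol lower.

Subtracting the 4-(methoxycarbonyl)phenyl member's reaction energy from the 2-chlorophenyl member's gives the energy of a formal exchange: the 2-chlorophenyl member's reaction forwards, the 4-(methoxycarbonyl)phenyl member's backwards.

As the level changes, the 4-(methoxycarbonyl)phenyl member's reaction energy shifts by -2.9 kcal/mol, the 2-chlorophenyl member's by -3.0 kcal/mol: the difference goes from -3.9 kcal/mol to -4.0 kcal/mol, a change of 0.1 kcal/mol.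

From 157 reactions of this class 189 pairs were formed and counted: 0.1 kcal/mol is the median size of a difference's change, 3.0 kcal/mol that of a reaction energy's shift; in eight pairs out of ten the change is 0.2 kcal/mol or less; ranking is possible at B3LYP-D3(BJ)/def2-SVP for 50 pairs: at B3LYP-D3(BJ)/def2-TZVP the ranking comes out the same in 42, opposite in none, too close to call in 8; this pair was itself counted for the class.

On a further pair from this class, carry the difference at B3LYP-D3(BJ)/def2-SVP over unchanged; eight times out of ten the difference at B3LYP-D3(BJ)/def2-TZVP lies within 0.2 kcal/mol of that; of the 50 ranked pairs the ranking survives in 42; one reaction energy alone shifts by 3.0 kcal/mol in the median, at least double the 0.1 kcal/mol of a difference; the 0.2 kcal/mol reflects how the differences scatter, not how accurate either level is.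

In this pair the difference changes by 0.1 kcal/mol, within the rule's 0.2 kcal/mol; the 2-chlorophenyl member stays the lower member, at B3LYP-D3(BJ)/def2-SVP and at B3LYP-D3(BJ)/def2-TZVP.

How often such an estimate holds was counted on some computed cases of the class; for further cases it may hold less often.

The reaction energies are better taken from ωB97M-V/def2-TZVP, which on the same geometries gives +22.1 kcal/mol for the 4-(methoxycarbonyl)phenyl member and +17.9 kcal/mol for the 2-chlorophenyl member.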